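`CC1(C)C[C:10](C)(O)[CH:3]1[OH:8]>>CC(C)(C[CH:10](C)O)[CH:3]=[O:8]` is the first reaction of this case, and `C=[C:12](C/[CH:7]=[C:2](\N)O)[NH2:11]>>C=[C:12]1C[C@H:7]1[C:2](N)(O)[NH2:11]` is the second reaction. Which has the higher barrier, the opening of a cyclobutane diol in which a hydrogen passes from oxygen to carbon or the closure of a three-membered ring in which an amino group passes from one carbon to another, and is the gap between the two the same in electronic energy as in free energy?

The first reaction starts from `CC1(C)C[C:10](C)(O)[CH:3]1[OH:8]`, a saturated ring of four carbon atoms. One ring carbon bears two methyl groups and the next is a methylene. C10 bears a methyl group and a hydroxyl group, and C3 bears one hydrogen and the hydroxyl group made of O8 and H8. C10 and C3 are ring neighbours and each carries an oxygen, which is the arrangement of a vicinal diol. Counted off the drawing, the diol has fourteen bonds to hydrogen, twelve on carbon and two on oxygen. In the step, O8-H8 breaks, C10-C3 breaks, and C10-H8 forms. C3-O8 rises to a double bond. The outcome is `CC(C)(C[CH:10](C)O)[CH:3]=[O:8]`, an open chain. C3 is now the carbon of an aldehyde group and remains attached to the carbon with the two methyl groups. C10 keeps its methyl group and its hydroxyl group and now carries the former H8, the makeup of a secondary alcohol. The carbon ring and one hydroxyl group are gone; an aldehyde and a new carbon-hydrogen bond stand in their place. At the transition state the reacting atoms H8, O8, C3 and C10 form a ring of four atoms.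

The second reaction starts from `C=[C:12](C/[CH:7]=[C:2](\N)O)[NH2:11]`, an open chain with two carbon-carbon double bonds. C12 carries a terminal methylene group through a double bond, the amino group N11, and a methylene that links it to C7. C7 is doubly bonded to C2, and C2 bears a further amino group and a hydroxyl group. The drawing has ten bonds to hydrogen, five on carbon, four on nitrogen and one on oxygen. In the step, C12-C7 forms, C2-N11 forms, and C12-N11 breaks. C2-C7 drops to a single bond. The outcome is `C=[C:12]1C[C@H:7]1[C:2](N)(O)[NH2:11]`. C12, the linking methylene and C7 now make up a ring of three carbon atoms, and the terminal methylene group still stands on C12. C2 hangs from C7 outside that ring and holds two amino groups and the hydroxyl group. At the transition state the reacting atoms C12, C7, C2 and N11 form a ring of four atoms.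

Some likenesses can be read off the drawings. Each reaction has four named atoms, each redraws three bonds by making or breaking, and each changes one further bond between single and double. Each involves a small carbon ring. The unlikenesses are several. The carbon ring stands on the reactant side in the diol case and on the product side in the amino case, and the two rings differ in size. What moves is a single hydrogen atom in one case and a whole amino group in the other. Nitrogen appears in one of the molecules alone, and the diol is saturated where the amino compound is doubly unsaturated. The two molecules also differ in their count of atoms, and the drawings part in much else besides. Read off the lists of changing bonds, in the first reaction a hydrogen is among the atoms whose bonds form or break, in the second reaction none is; both start from one molecule and end as one.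

Each barrier is counted from the minimum at the reactant end of the path; all stand at ωB97M-V/def2-TZVP on geometries from B3LYP-D3(BJ)/def2-SVP in the gas phase. Zero-point and thermal terms come from a frequency calculation at B3LYP-D3(BJ)/def2-SVP, at 298.15 K. The first reaction's barrier in kcal/mol: electronic energy 77.8; with zero-point energy 73.9; enthalpy 74.0; free energy (harmonic, 1 atm) 73.7; free energy (low modes after Grimme, 1 M) 73.7. From electronic energy to free energy, the second reaction's barrier in kcal/mol reads 79.3 (electronic energy), 77.9 (zero-point energy added), 76.8 (enthalpy), 80.5 (free energy, harmonic, 1 atm), 79.6 (free energy, low modes after Grimme, 1 M). Moving the standard state from 1 atm to 1 M leaves both free-energy barriers as they are: in each reaction one species goes in and one saddle point comes out. Apart from the standard state, the last step moves the first reaction's barrier by 0.0 and the second's by -0.9 kcal/mol: the low modes' treatment after Grimme.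

Between the diol opening and the amino shift, the second reaction's barrier is the higher in both: by 1.5 kcal/mol in electronic energy and by 5.9 kcal/mol in free energy (low modes after Grimme, 1 M), a gap wider by 4.4 kcal/mol. Taking the hydrogen transfer and the amino shift in turn, adding zero-point energy moves the first reaction's barrier by -3.9 and the second reaction's by -1.4 kcal/mol: the first reaction's step is the lower by 2.5 kcal/mol. Where the bonds to hydrogen are concerned, above 2,500 cm-1 the first reaction has fourteen modes in the reactant and thirteen at the saddle point, the second ten and ten; in both the first count equals the number of bonds to hydrogen atoms. When each molecule's motions are sorted into hydrogen stretches and everything else, of the two zero-point steps the modes above 2,500 cm-1 give -5.6 in the first reaction and -0.5 kcal/mol in the second, 5.1 kcal/mol apart, the lower in the first reaction; all other modes together give +1.7 in the first and -0.9 kcal/mol in the second. For the diol and the amino compound, as in 79 of 100 pairs of this kind, the reaction with a hydrogen among the atoms whose bonds form or break has the lower zero-point step. The modes above 2,500 cm-1 are the stretches of the bonds to hydrogen; in the first reaction the one such bond that breaks has no stretch of that kind at the saddle point: it has become the motion over the barrier, which carries no zero-point energy: so the first reaction's barrier with zero-point energy falls. The diol opening can be placed beside its relatives: among the 107 reactions from one molecule, where a hydrogen goes from oxygen to carbon, the zero-point step has a median of -4.3 and its first and last tenth at -5.5 and -3.0 kcal/mol: the first reaction's, -3.9 kcal/mol, lies between these two tenths. Likewise for the amino shift, the second reaction's zero-point step, -1.4 kcal/mol, lies between the first and the last tenth of the 2,894 reactions from one molecule with no hydrogen among the atoms whose bonds form or break, whose changing bonds close a ring of four: median -1.9, first and last tenth -3.3 and -0.8 kcal/mol.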